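`C[C:2](=[O:5])[N-:8][N+:9]#[C:6]c1ccccc1Cl`

Let us start with what the drawing gives us. C2 carries a methyl group and the carbonyl oxygen O5, and C2 is joined to N8, which bears the formal negative charge. N8 is bonded to N9, which bears the formal positive charge, and N9 is joined by a triple bond to C6. C6 carries a phenyl ring with a chlorine on the carbon next to the point of attachment. The chain O5, C2, N8, N9, C6 therefore has O5 and C6 as its two ends.

Here is the step: `C[C:2](=[O:5])[N-:8][N+:9]#[C:6]c1ccccc1Cl>>C[c:2]1[o:5][c:6](-c2ccccc2Cl)[n:9][n:8]1`. As drawn, from left to right, this step is a ring closure of an N-acyl nitrile imine to a 1,3,4-oxadiazole.

The one new bond is C6-O5. C2-O5 drops to a single bond, C6-N9 drops from a triple to a double bond, and N8-C2 gains double-bond character. The product carries a five-membered ring, and both formal charges are gone from the drawing.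

So what do we want to know? How high is the saddle point between these two structures? From where do we count it? How does the number move when we change the level, and when we put a continuum around the molecule? And where does the path end?

We need a convention on the board: what follows is electronic energy at ωB97M-V/def2-TZVP on geometries from B3LYP-D3(BJ)/def2-SVP in the gas phase wherever nothing else is named, with each barrier counted from the reactant at its lowest located minimum. For this ring closure, the calculation gives a 4.8 kcal/mol barrier in electronic energy above the reactant at its lowest located minimum at ωB97M-V/def2-TZVP//B3LYP-D3(BJ)/def2-SVP in the gas phase.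

Now the starting point of the count. One molecule closes on itself, so the count involves one species and its saddle point. The minimum at the reactant end of the path is a starting point of its own. Beside the first entry we write a 4.8 kcal/mol barrier in electronic energy above the minimum at the reactant end of the path at ωB97M-V/def2-TZVP//B3LYP-D3(BJ)/def2-SVP in the gas phase.

Next we keep the geometries and change the level. Side by side, the barrier in electronic energy above the reactant at its lowest located minimum in the gas phase, always with the saddle point and the minima on both sides as optimised at B3LYP-D3(BJ)/def2-SVP, comes to 6.6 kcal/mol at B3LYP-D3(BJ)/def2-SVP, 6.3 kcal/mol at B3LYP-D3(BJ)/def2-TZVP, 6.9 kcal/mol at PBE0-D3(BJ)/def2-SVP, 6.3 kcal/mol at PBE0-D3(BJ)/def2-TZVP and 4.8 kcal/mol at ωB97M-V/def2-TZVP. We take the shifts one at a time. In electronic energy in the gas phase, the change from B3LYP-D3(BJ)/def2-SVP to B3LYP-D3(BJ)/def2-TZVP//B3LYP-D3(BJ)/def2-SVP moves the barrier, counted from the reactant at its lowest located minimum, by 0.3 kcal/mol, which counts as about the same. Next, in electronic energy in the gas phase, the change from B3LYP-D3(BJ)/def2-SVP to PBE0-D3(BJ)/def2-SVP//B3LYP-D3(BJ)/def2-SVP moves the barrier, counted from the reactant at its lowest located minimum, by 0.3 kcal/mol, which counts as about the same. And in electronic energy in the gas phase, the change from B3LYP-D3(BJ)/def2-SVP to PBE0-D3(BJ)/def2-TZVP//B3LYP-D3(BJ)/def2-SVP moves the barrier, counted from the reactant at its lowest located minimum, by 0.3 kcal/mol, which counts as about the same.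

Now we add the continuum. Going from the gas phase to a conductor-like polarizable continuum model of acetonitrile at B3LYP-D3(BJ)/def2-SVP, in electronic energy, raises the barrier, counted from the reactant at its lowest located minimum, by 1.2 kcal/mol. Alongside it, going from the gas phase to the SMD (solvation model based on density) continuum model of acetonitrile at B3LYP-D3(BJ)/def2-SVP, in electronic energy, raises the barrier, counted from the reactant at its lowest located minimum, by 1.3 kcal/mol. We change the medium. Going from the gas phase to a conductor-like polarizable continuum model of toluene at B3LYP-D3(BJ)/def2-SVP, in electronic energy, moves the barrier, counted from the reactant at its lowest located minimum, by 0.7 kcal/mol, which counts as about the same. Alongside that, going from the gas phase to the SMD (solvation model based on density) continuum model of toluene at B3LYP-D3(BJ)/def2-SVP, in electronic energy, raises the barrier, counted from the reactant at its lowest located minimum, by 1.3 kcal/mol.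

That leaves the end of the path. The step shows a -29.0 kcal/mol reaction energy in electronic energy between the minima at the two ends of the path at B3LYP-D3(BJ)/def2-SVP in the gas phase. The path has a -38.0 kcal/mol reaction energy in electronic energy between the minima at the two ends of the path at ωB97M-V/def2-TZVP//B3LYP-D3(BJ)/def2-SVP in the gas phase.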